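`C[N-:9][N+:5]#[C:7]C(F)(F)F.C[C:4]#[CH:3]`

The bonds to make are C7-C4 and N9-C3 in `C[N-:9][N+:5]#[C:7]C(F)(F)F.C[C:4]#[CH:3]>>C[n:9]1[n:5][c:7](C(F)(F)F)[c:4](C)[cH:3]1`, and none breaks outright: how high is the barrier of this step? As drawn, from left to right, this step is a 1,3-dipolar cycloaddition of a nitrile imine to an alkyne. The nitrile imine `C[N-:9][N+:5]#[C:7]C(F)(F)F` is an open chain: a methyl group sits on N9, which bears the formal negative charge, N5 bears the formal positive charge, and a triple bond joins N5 to C7, which carries a trifluoromethyl group. The alkyne `[CH:3]#[C:4]C` is propyne: C3 is its terminal carbon with one hydrogen, C4 carries a methyl group, and C4-C3 is the triple bond. C7-C4 joins the carbon end of the nitrile imine to the methyl-bearing carbon of the alkyne, and N9-C3 joins its nitrogen end to the terminal carbon. In the product `C[c:4]1[cH:3][n:9](C)[n:5][c:7]1C(F)(F)F`, a pyrazole with a new five-membered ring and no formal charges, C7-N5 and C4-C3 are ring bonds, the trifluoromethyl group on C7 stands next to the methyl group on C4, C3 bears the hydrogen and N9 the methyl group. Barriers from the separated molecules, in electronic energy, in the gas phase, on geometries optimised at B3LYP-D3(BJ)/def2-SVP. Between B3LYP-D3(BJ)/def2-SVP and B3LYP-D3(BJ)/def2-TZVP this step's barrier moves by +3.4 kcal/mol: from 5.0 kcal/mol to 8.4 kcal/mol. The class's own record, 112 steps computed alike: a median move of +2.5 kcal/mol, eight of ten from +2.0 kcal/mol to +3.6 kcal/mol: this step lies inside that span. For a next step computed alike expect the barrier at B3LYP-D3(BJ)/def2-TZVP within 1.1 kcal/mol of its barrier at B3LYP-D3(BJ)/def2-SVP plus the class's median: of the steps counted, eight of ten or more bear that out. If nothing is added, this step's barrier at B3LYP-D3(BJ)/def2-SVP is 3.4 kcal/mol off the one at B3LYP-D3(BJ)/def2-TZVP; the class's median added gives a sum of 7.5 kcal/mol, 0.9 kcal/mol away: within the allowance. This step is one of the 112 steps counted.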